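Which bonds change in this reaction, and how high is its barrier? The groups on and next to the reacting atoms can be read off `[CH3:6][OH:5].CC(C)(C)OC[CH:9]=[O:1]>>[CH2:6]=[O:5].CC(C)(C)OC[CH2:9][OH:1]`. On the left, C6 belongs to methanol: it carries three hydrogens, H6 among them, and the oxygen O5, and O5 carries H5. The other molecule is an aldehyde: C9 carries one hydrogen, a double bond to O1 and a methylene carbon. That methylene carbon is joined to an ether oxygen, and the ether oxygen is joined to a tert-butyl group. Both molecules are neutral, and neither contains a ring.

As drawn, from left to right, this step is an uncatalysed transfer of two hydrogens from an alcohol to a carbonyl group.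

Six named atoms take part in the change: the hydrogens H6 and H5, and the two carbon-oxygen pairs C6-O5 and C9-O1. Two bonds break, H6-C6 and O5-H5, and both of them belong to methanol. Two bonds form, H6-C9 and H5-O1, and both of them end on the carbonyl group of the aldehyde. H6 is bound to a carbon on both sides of the equation, C6 on the left and C9 on the right. H5 is bound to an oxygen on both sides, O5 on the left and O1 on the right. The two carbon-oxygen bonds change in opposite senses: C6-O5 rises to a double bond, and C9-O1 drops to a single bond. The methylene carbon, the ether oxygen and the tert-butyl group appear unchanged on the right. What is new there is formaldehyde, with two hydrogens on C6 and a double bond to O5, and an alcohol, with two hydrogens on C9 and the hydroxyl group O1-H5 in place of the carbonyl group.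

In this class two molecules meet at the saddle point; level, geometries and harmonic frequencies: B3LYP-D3(BJ)/def2-SVP; ideal gases, 298.15 K, 1 atm each; barriers count from the separated molecules. Added here are the changes in zero-point energy and thermal enthalpy and the entropy term, which is minus the temperature times the change in entropy. This reaction's barrier: 19.6 kcal/mol in electronic energy, 28.4 kcal/mol in free energy; the correction is +8.8 kcal/mol. Two molecules become one unit at the saddle point, so free motion turns into vibration: the entropy term alone comes to +12.0 kcal/mol. Over 91 counted reactions of the class: a median of +9.7 kcal/mol, +8.9 kcal/mol to +10.4 kcal/mol for four in five; here it lies under that range. Adding 9.7 kcal/mol to the electronic barrier of each of these reactions gave the one in free energy to within 0.8 kcal/mol in at least four cases in five: the margin to keep. This reaction's own sum, 29.3 kcal/mol, misses the computed 28.4 kcal/mol by 0.9 kcal/mol: outside the margin. B3LYP-D3(BJ)/def2-SVP puts this step's electronic barrier too low: on the same geometries ωB97M-V/def2-TZVP gives 28.5 kcal/mol.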